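`C[C@:2]12C[C@@H](C=O)[C@H:7]([CH:9]=[N:3]1)[N:4]=[N:5]2`

The bonds to watch are C2-N5 and N4-C7, in the reaction as drawn: `C[C@:2]12C[C@@H](C=O)[C@H:7]([CH:9]=[N:3]1)[N:4]=[N:5]2>>C[C:2]1=[N:3][CH:9]=[CH:7][C@H](C=O)C1.[N:4]#[N:5]`. The step drawn here, read from left to right, is a retro-Diels-Alder loss of dinitrogen from the bicyclic adduct of an azine and an alkene. The reactant is a bicycle with C2 and C7 as its bridgeheads, and three bridges of two atoms each join them. One bridge is N4 and N5, doubly bonded to each other. A second is N3 and C9, also doubly bonded, with N3 on C2 and C9 on C7. The third is a methylene carbon on C2 and, next to C7, a ring carbon that carries a formyl group and one hydrogen. C2 also bears a methyl group, and C7 and C9 bear one hydrogen each. Breaking C2-N5 and N4-C7 sets N4 and N5 free as dinitrogen, `[N:4]#[N:5]`, with N4-N5 now a triple bond. The other product is a six-membered ring, `C[C:2]1=[N:3][CH:9]=[CH:7][C@H](C=O)C1`, in which C2-N3 rises to a double bond, C7-C9 rises to a double bond and C9-N3 drops to a single bond. C2 now bears only the methyl group beyond its ring bonds. Both barriers are electronic energies in the gas phase, counted from the reactant at its lowest located minimum, on geometries from B3LYP-D3(BJ)/def2-SVP. This step's barrier is 6.7 kcal/mol at B3LYP-D3(BJ)/def2-SVP and 5.5 kcal/mol at B3LYP-D3(BJ)/def2-TZVP: it moves by -1.2 kcal/mol. Among the 376 steps of its class computed alike the median move is -1.3 kcal/mol; between -1.5 kcal/mol and -1.1 kcal/mol lie eight of ten: this step lies inside that span. A next step of this class computed alike: its barrier at B3LYP-D3(BJ)/def2-SVP plus the class's median, give or take 0.2 kcal/mol, is what to expect at B3LYP-D3(BJ)/def2-TZVP: it held in eight of ten or more of these steps. Taken as it is, this step's barrier at B3LYP-D3(BJ)/def2-SVP misses the one at B3LYP-D3(BJ)/def2-TZVP by 1.2 kcal/mol; with the median added it reads 5.4 kcal/mol and misses by 0.1 kcal/mol: within the allowance. This step belongs to the 376 steps counted.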